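The forecaster could see the two drawn structures, the list of bonds that change and the method to be used; it could see no energy, no length and no bond order. The starting material is `C=CO[C@@H](C=C)c1ccncc1`, an allyl vinyl ether, and the product is the aldehyde `O=CCC/C=C/c1ccncc1`. With labels the change reads `c1cc([C@@H:1]([O:8][CH:6]=[CH2:4])[CH:7]=[CH2:9])ccn1>>c1cc(/[CH:1]=[CH:7]/[CH2:9][CH2:4][CH:6]=[O:8])ccn1`. C1 is the carbon that carries the pyridine ring, the ether oxygen O8 and the vinyl group made of C7 and C9. O8 is also tied to C6, and C6 to the methylene end C4. Going to the product, O8-C1 breaks and C4-C9 forms. C6-O8 rises to a double bond, which is the aldehyde carbonyl. C1-C7 rises to a double bond next to the pyridine ring. C4-C6 drops to a single bond, and C7-C9 drops to a single bond. The six reacting atoms make a ring of six atoms at the transition state, in a chair shape.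

From the structures alone, the forecaster reasoned that the pyridine ring on C1 should matter for the barrier. It reasoned that the allyl part would take on some positive character as the link to oxygen loosens, and that a ring on C1 could spread that character out. The forecaster thought the ring nitrogen would weaken this help, but it expected the new alkene next to the ring to steady the product as well. The forecaster concluded that the barrier should come out below that of the unsubstituted parent. For the geometry it expected the carbon-oxygen bond to be stretched well past its starting length, and it expected the new carbon-carbon contact to be still long. The forecaster judged that the reaction should release energy, so it expected an early transition state.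

Now to the computed saddle point, taking the geometry before any energy. At the start of the path the optimised structure has O8-C1 at 1.42 Å at the reactant end of the path. The saddle point shows O8-C1 at 1.94 Å at the transition state. On this breaking bond, the forecast of 2.00 Å for O8-C1 was 0.06 Å too long, which counts as a hit. The other end of the ring closes toward C4-C9 at 1.54 Å at the product end of the path, and on the way there the calculation finds C4-C9 at 2.48 Å at the transition state. The forecast of 2.30 Å for C4-C9 was 0.18 Å too short.

Then the energy, with the convention stated once: unless something else is named, an energy here is an electronic energy at ωB97M-V/def2-TZVP on geometries from B3LYP-D3(BJ)/def2-SVP in the gas phase, and a barrier is counted from the reactant at its lowest located minimum. For the climb from the ether to the chair the result is a barrier in electronic energy above the reactant at its lowest located minimum at ωB97M-V/def2-TZVP//B3LYP-D3(BJ)/def2-SVP in the gas phase that comes to 30.8 kcal/mol. Set against that number, the blind forecast of 24.0 kcal/mol for the barrier in electronic energy above the reactant at its lowest located minimum at ωB97M-V/def2-TZVP//B3LYP-D3(BJ)/def2-SVP in the gas phase was 6.8 kcal/mol too low. The whole rearrangement ends with a reaction energy in electronic energy between the separate, relaxed molecules of the two sides at ωB97M-V/def2-TZVP//B3LYP-D3(BJ)/def2-SVP in the gas phase that comes to -19.8 kcal/mol.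

What remains is how far the two bonds have come at the top. A word on the measures used: charges are IAO charges and bond orders are Wiberg bond orders in the IAO basis, at B3LYP-D3(BJ)/def2-SVP. By these measures, O8-C1 stands at 55% of its change in bond order at the transition state, and C4-C9 stands at 25% of its change in bond order. On average the two forming and breaking bonds stand at 40% of their change in bond order. As to where on the path the saddle point lies, the blind forecast that the transition state would be early does not hold: the transition state is central.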